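Let us stand at the reactant end of the path, where every bond is still as drawn, and write the molecule on the board: `C/[C:8](=[N:2]\O)[C@@H:9]1[O:5][CH2:4]1`. We have an oxime whose carbon, C8, carries a methyl group and a three-membered ring of C9, O5 and C4. N2 is doubly bonded to C8 and bears the hydroxyl group. C4 is the methylene corner of the ring, joined to both C9 and O5.

Now the product beside it: `C[C:8]([N+:2](O)=[CH2:4])=[CH:9][O-:5]`. The methylene carbon has left the ring altogether and sits on nitrogen. Reading one drawing against the other, N2-C4 forms, C4-O5 breaks, and C9-C4 breaks. O5 stays on C9 and ends with a formal negative charge, while N2 ends with a formal positive charge.

That leaves us with questions. Do the three bonds at C4 change in one motion or one after the other? Where on the path does the transition state lie? How high is it?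

Before we read anything off, two conventions. For the bonds, by bond order is meant the Wiberg bond order in the IAO basis, by charge the IAO charge. For the energies, the level is B3LYP-D3(BJ)/def2-SVP in the gas phase and the energies are given in electronic energy, unless something else is named; a barrier is counted from the minimum at the reactant end of the path.

We walk along the path and stop at its top, keeping our eyes on C4 and its three partners. What does the methylene carbon hold on to there, and how close has the nitrogen come? In the calculation, 29% into the stretch of the path in which the bonds change, the electronic energy at B3LYP-D3(BJ)/def2-SVP in the gas phase stands at 61.6 kcal/mol above the minimum at the reactant end of the path; N2-C4 is 1.96 Å long (bond order 0.48), C4-O5 is 2.23 Å long (0.34), C9-C4 is 1.50 Å long (0.95). As for the location of the saddle point, the transition state comes at 29% of the stretch of the path in which the bonds change.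

The height of that point is the climb we asked about. The geometry's own level yields a 61.6 kcal/mol barrier in electronic energy above the minimum at the reactant end of the path at B3LYP-D3(BJ)/def2-SVP in the gas phase. A second energy on the same geometry comes out as a 65.0 kcal/mol barrier in electronic energy above the minimum at the reactant end of the path at ωB97M-V/def2-TZVP//B3LYP-D3(BJ)/def2-SVP in the gas phase.

Beyond the top, the bond to look at is the one between the two ring carbons, and with it the contact of C4 to nitrogen. What has become of the ring's carbon-carbon link further on? At our second stop, 75% into the stretch of the path in which the bonds change, the electronic energy at B3LYP-D3(BJ)/def2-SVP in the gas phase stands at 34.3 kcal/mol above the minimum at the reactant end of the path; N2-C4 is 1.41 Å long (bond order 1.08), C4-O5 is 2.79 Å long (0.16), C9-C4 is 1.99 Å long (0.45).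

What remains is the question of sequence among the three bonds at C4. For the two bonds that break, along the path C4-O5 changes before C9-C4. For the ring oxygen against the nitrogen, along the path C4-O5 changes before N2-C4. For the whole course, the computed path settles the matter: the path runs in two stages through a single transition state, with no minimum between them.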